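`CC[C@]1(C(=O)OC)C[C@H:7]2[CH:2]=[CH:4][C@@H:1]1[C:6](=O)[O:9]2`

The carbon next to bridgehead C1 carries an ethyl group and a methyl ester, and a methylene group links that carbon to the other bridgehead, C7: `CC[C@]1(C(=O)OC)C[C@H:7]2[CH:2]=[CH:4][C@@H:1]1[C:6](=O)[O:9]2>>O=[C:6]=[O:9].CC[C@]1(C(=O)OC)C[CH:7]=[CH:2][CH:4]=[CH:1]1`. As drawn, from left to right, this step is a retro-Diels-Alder loss of carbon dioxide from the bicyclic adduct of a 2-pyrone and an alkene.

The reactant is a lactone with three bridges of two atoms each between C1 and C7. One bridge is the carbon-carbon double bond between C4 and C2, with C4 joined to C1 and C2 joined to C7. The second is the lactone unit: C6 is joined to C1 and carries a carbonyl oxygen, and O9 links C6 to C7. The third is the quaternary carbon with its ethyl and ester groups, plus the methylene group. Any two of these bridges, with C1 and C7, make a ring of six atoms. C1, C2, C4 and C7 each bear one hydrogen. The bonds of the ethyl group, the ester group and the methylene group stay as drawn.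

Two bonds break, both in the lactone bridge: C1-C6 breaks at one bridgehead and C7-O9 breaks at the other. O9-C6 rises to a double bond, and C6 leaves with its two oxygens as carbon dioxide. In the carbon skeleton, C4-C2 drops to a single bond, C1-C4 rises to a double bond and C2-C7 rises to a double bond. The second product is a cyclohexadiene whose new double bonds both lie in the six-membered carbon ring, with the quaternary carbon holding its ethyl and ester groups between C1 and the methylene group.

In this class one molecule passes through the saddle point; level, geometries and harmonic frequencies: B3LYP-D3(BJ)/def2-SVP, gas phase; both barriers count from the reactant at its lowest located minimum. The energy that vibrations keep at absolute zero, the zero-point energy, differs between starting point and saddle point: that difference is added. In electronic energy 31.2 kcal/mol, with zero-point energy 28.6 kcal/mol: this reaction's correction comes to -2.6 kcal/mol. In the 59 reactions counted for this class the median correction is -2.7 kcal/mol, four in five from -2.8 kcal/mol to -2.5 kcal/mol. A margin of 0.2 kcal/mol around the electronic barrier less 2.7 kcal/mol took in at least four in five of these reactions: keep it for a further reaction. Here: 31.2 kcal/mol less 2.7 kcal/mol leaves 28.5 kcal/mol, against 28.6 kcal/mol computed: 0.1 kcal/mol apart, inside the margin.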